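`CC(C)(C)[S:7][O:6][CH2:4][C:2]#[C:1]C1OCCO1`

C1-S7 has to be made and C4-O6 has to be broken in `CC(C)(C)[S:7][O:6][CH2:4][C:2]#[C:1]C1OCCO1>>CC(C)(C)[S@@:7](=[O:6])[C:1](C1OCCO1)=[C:2]=[CH2:4]`.

The step drawn here, read from left to right, is a [2,3]-sigmatropic rearrangement of a propargylic sulfenate to an allenyl sulfoxide.

What is the molecule on the left? A tert-butyl group sits on S7, and S7 is singly bonded to O6. O6 is bonded to C4, a methylene carbon with two hydrogens. C4 is joined to C2, and C2 is triply bonded to C1. C1 bears a dioxolane ring, attached through the ring carbon that stands between the two ring oxygens.

How are the two bond changes linked? S7, O6, C4, C2 and C1 stand in one unbroken chain on the left, and C1-S7 joins the two ends of that chain.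

What is the molecule on the right? S7 carries the tert-butyl group, O6 and C1, and the drawing gives S7 a defined configuration. C1 bears S7 and the dioxolane ring. C4 is a methylene end, with C2 between it and C1.

Which other bonds differ as drawn? C2-C4 rises to a double bond. O6-S7 rises to a double bond. C1-C2 is triple on the left and double on the right.

The two levels differ in how the energy is computed, not in the structures: the geometries are those of B3LYP-D3(BJ)/def2-SVP; each reaction energy is taken between the reactant and the product, each at its lowest located minimum; the comparison is of electronic energies in the gas phase.

At M06-2X/def2-TZVP this step's reaction energy is -2.4 kcal/mol; at ωB97M-V/def2-TZVP it is -5.3 kcal/mol; that is a shift of -2.9 kcal/mol.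

Among the 138 steps counted for this class, the shift has a median of -2.6 kcal/mol, eight of ten from -3.4 kcal/mol to -1.9 kcal/mol; this step is among those counted and lies inside that span.

On a further step of the class, take 2.6 kcal/mol off its reaction energy at M06-2X/def2-TZVP to estimate the one at ωB97M-V/def2-TZVP; 0.8 kcal/mol is the margin (how far that span reaches from its median); what the margin covers is the shift's spread among the counted steps, not the error of either level.

Worked on this step, -2.4 kcal/mol less 2.6 kcal/mol makes -5.0 kcal/mol; at ωB97M-V/def2-TZVP the calculation gives -5.3 kcal/mol; the two values lie 0.3 kcal/mol apart, inside the margin; if the 2.6 kcal/mol is left out, the gap comes to 2.9 kcal/mol.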